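On the reacting atoms of `CC(C)C[C:3]1=[CH:8][C@@H:1](C)[S:6](=O)(=O)[CH2:7]1>>CC(C)C[C:3](/[CH:8]=[CH:1]\C)=[CH2:7].O=[S:6]=O`, the drawing places a methyl group and one hydrogen on C1, the saturated ring carbon bonded to S6, and an isobutyl group on C3, a carbon of the ring double bond. C8, the other carbon of that double bond, bears one hydrogen and is bonded to C1, and C7 is a methylene group between C3 and S6. S6 carries two doubly bonded oxygens. The reactant is a five-membered ring of four carbons and one sulfur, and it holds one carbon-carbon double bond. C1 is its stereogenic centre. In the reaction, C1-S6 breaks and C7-S6 breaks, and S6 departs with its two oxygens as sulfur dioxide. The organic product is an open-chain diene: C3-C7 rises to a double bond, C1-C8 rises to a double bond, and C8-C3 drops to a single bond. C7 is now a methylene end on C3, and C1 is now a double-bond carbon bearing the methyl group and one hydrogen, with the new C1-C8 double bond drawn in the (Z) form.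

We have computed 35 reactions of this reaction's class ourselves and counted them into a card (a summary in numbers, counted over reactions of one class); as drawn, each of them is a cheletropic loss of sulfur dioxide from a 3-sulfolene to a diene; they all start from a 3-sulfolene with a methyl group on a saturated ring carbon and a group on a double-bond carbon; of each the card counts the path that forms the new stereogenic double bond in the (Z) form. From member to member of the card the group on the double-bond carbon farther from the methyl group changes; as drawn they differ in nothing else. A barrier counts from the minimum at the reactant end of the path; all energies are electronic, at ωB97M-V/def2-TZVP//B3LYP-D3(BJ)/def2-SVP in the gas phase. On the card the middle eight tenths of the barriers run from 36.5 kcal/mol to 39.0 kcal/mol, around a median of 37.7 kcal/mol. For a member left out, the estimate by the others' median lies 0.9 kcal/mol from its calculated barrier on the mean; it comes within two kcal/mol for 94% of the members. Estimated from the other members alone, this reaction's barrier is 37.7 kcal/mol. The barrier that the calculation finds for this reaction is 39.0 kcal/mol. Against the card's middle eight tenths this barrier lies at the span's upper edge, within 0.1 kcal/mol of that end. The estimate missed by 1.3 kcal/mol, too low; that is larger than the card's mean error of 0.9 kcal/mol. The two breaking bonds go by length on the card: the shorter of each reaction with the shorter ones, the longer with the longer; at the saddle point, for the shorter breaking bond (C7-S6 here) eight of ten of the card's reactions have 2.16 Å to 2.30 Å, the card estimates 2.24 Å, and the calculation gives 2.24 Å; for the longer breaking bond (C1-S6 here) eight of ten of the card's reactions have 2.42 Å to 2.52 Å, the card estimates 2.46 Å, and the calculation gives 2.49 Å.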